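Two bonds have to form in `C[c:1]1nc[cH:3][n:9][n:4]1.C1CC1[C:6]#[CH:7]>>C[c:1]1nc[cH:3][cH:7][c:6]1C1CC1.[N:9]#[N:4]`, C1-C6 and C3-C7, and two have to break, C1-N4 and N9-C3. As drawn, from left to right, this step is a Diels-Alder reaction of a triazine or pyridazine with an alkyne in which dinitrogen leaves in the same kinetic step. From the saddle point the path followed at this level leads down to the aromatic ring and dinitrogen and passes the bicyclic adduct's geometry without stopping at a minimum.

Before any number, the drawing has to be read. Here, partner A is `C[c:1]1nc[cH:3][n:9][n:4]1`, which bears C1, C3, N4 and N9, and partner B is `[CH:7]#[C:6]C1CC1`, which bears C6 and C7. Partner A is a six-membered ring with three nitrogens, and C1 carries a methyl group. Partner B carries a cyclopropyl group on C6 and a hydrogen on C7, and C3 carries a hydrogen too. The new bond C1-C6 joins the two carbons that bear groups, and C3-C7 joins the two that bear hydrogen. N4 and N9 stay bonded to each other and depart as dinitrogen. Do the two new bonds grow at an equal pace? Do the two breaking bonds? What has to be known is each distance at the saddle point, then each bond's progress, and only after that the energy.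

For the forming pair, C3-C7 at the transition state, 2.03 Å, is shorter than C1-C6, 2.36 Å. The breaking pair starts from C1-N4 at 1.34 Å at the reactant end of the path and N9-C3 at 1.33 Å. For that pair, C1-N4 at the transition state, 1.38 Å, and N9-C3, 1.39 Å, are about the same.

Distances leave one question open: how far has each bond come? By bond order is meant the Wiberg bond order in the IAO basis, by charge the IAO charge, at B3LYP-D3(BJ)/def2-SVP. C1-C6 has made 20% of its change in bond order at the transition state, and C3-C7 has made 29% of its change in bond order. C1-N4 has made 13% of its change in bond order, and N9-C3 has made 18% of its change in bond order. Where does that place the saddle point? The four forming and breaking bonds have made 20% of their change in bond order on average, and the saddle point is early.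

What about the sequence along the path? Along the path C3-C7 changes before C1-N4, and along the path C1-C6 changes before N9-C3. Along the path N9-C3 and C1-N4 change together. The path runs in two stages through a single transition state, with no minimum between them.

Does charge move at the reacting carbons? In partner B, the calculation places C7 with a charge of -0.27 e at the reactant end of the path and C7 with a charge of -0.20 e at the transition state. In partner A, the same comparison gives C1 with a charge of 0.26 e at the reactant end of the path and C1 with a charge of 0.21 e at the transition state.

How high is the climb? Energies are given in enthalpy at PBE0-D3(BJ)/def2-TZVP//B3LYP-D3(BJ)/def2-SVP in the gas phase and a barrier is counted from the complex of the two partners, unless something else is named. The calculation arrives at a 24.1 kcal/mol barrier at PBE0-D3(BJ)/def2-TZVP//B3LYP-D3(BJ)/def2-SVP in the gas phase, in enthalpy, above the complex of the two partners.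

What does it cost to bend each partner into shape? Here, the electronic distortion energy of partner B at B3LYP-D3(BJ)/def2-SVP in the gas phase, 13.8 kcal/mol, is smaller than that of partner A, 21.4 kcal/mol. The 21.4 kcal/mol of electronic energy to distort partner A, the 13.8 kcal/mol of electronic energy to distort partner B and the electronic interaction energy of -14.8 kcal/mol between them add up to the barrier of 20.4 kcal/mol in electronic energy above the separated molecules at B3LYP-D3(BJ)/def2-SVP in the gas phase.

Where does the step end? The path closes with a reaction energy of -92.2 kcal/mol at PBE0-D3(BJ)/def2-TZVP//B3LYP-D3(BJ)/def2-SVP in the gas phase, in enthalpy, between the minima at the two ends of the path.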